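On seeing `[CH2:3]=[NH+:4][CH2-:7].C[C:5]#[C:9]C1OCCO1>>C[C:5]1=[C:9](C2OCCO2)[CH2:7][NH:4][CH2:3]1`, the forecaster thought of the molecule on the left as very reactive, with no stabilising groups and a high-lying frontier orbital. The step drawn here, read from left to right, is a 1,3-dipolar cycloaddition of an azomethine ylide to an alkyne. Partner A is `[CH2:3]=[NH+:4][CH2-:7]`, which bears C3, N4 and C7, and partner B is `C[C:5]#[C:9]C1OCCO1`, which bears C5 and C9. Partner B carries a methyl group on C5 and a dioxolane ring on C9. In the drawing C3-C5 and C7-C9 form, and a five-membered ring closes through N4. C5 and C9 stay joined by a double bond in the product, and C3-N4 drops from a double to a single bond.

How high should the barrier be? The forecaster judged partner B a poor partner electronically, as an alkyne without activating groups. It reasoned that the high-lying occupied orbital of partner A would still make the interaction strong. It expected the stiffness of an alkyne to raise the barrier somewhat, and it expected the substituents on both alkyne carbons to add to that rise.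

What should the two forming bonds look like at the transition state? The forecaster reasoned that the two carbon ends of partner A were alike, so that any difference between the bonds would have to come from partner B. It pictured C9, with its acetal, as the harder carbon to reach and C5, with its methyl group, as the easier one. It expected C3-C5 to be the shorter of the two forming bonds and C7-C9 the longer.

How should the saddle point look overall? The forecaster reasoned that two new bonds and a ring built from a reactive partner would release a great deal of energy. It concluded that the transition state would be early, with long forming bonds. It expected the fragments to stay close to their starting shapes.

Now the calculation. The level is ωB97M-V/def2-TZVP//B3LYP-D3(BJ)/def2-SVP in the gas phase, the energies are given in electronic energy and a barrier is counted from the complex of the two partners, unless something else is named. The whole step comes with a -78.8 kcal/mol reaction energy in electronic energy between the minima at the two ends of the path at ωB97M-V/def2-TZVP//B3LYP-D3(BJ)/def2-SVP in the gas phase. On the way, the path passes over a 10.0 kcal/mol barrier in electronic energy above the complex of the two partners at ωB97M-V/def2-TZVP//B3LYP-D3(BJ)/def2-SVP in the gas phase. The blind forecast of 8.0 kcal/mol for the barrier in electronic energy above the complex of the two partners at ωB97M-V/def2-TZVP//B3LYP-D3(BJ)/def2-SVP in the gas phase turned out 2.0 kcal/mol too low, which counts as a hit.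

How long are the forming bonds at the saddle point? The optimised structure has C3-C5 measuring 2.56 Å at the transition state. The forecast of 2.25 Å for C3-C5 turned out 0.31 Å too short. For the other new bond, the same structure has C7-C9 measuring 2.49 Å. The forecast of 2.40 Å for C7-C9 turned out 0.09 Å too short, which counts as a hit. C3-C5 at the transition state, 2.56 Å, is longer than C7-C9, 2.49 Å. The forecast that C3-C5 would be the shorter forming bond does not hold. For scale, the product has C3-C5 measuring 1.52 Å at the product end of the path and C7-C9 measuring 1.52 Å.

Bond orders are Wiberg bond orders in the IAO basis and charges are IAO charges, at B3LYP-D3(BJ)/def2-SVP. Which way does charge move between the partners? Among the separate molecules, the gap from the HOMO of partner B to the LUMO of partner A at B3LYP-D3(BJ)/def2-SVP, 7.0 eV, is larger than the gap from the HOMO of partner A to the LUMO of partner B at B3LYP-D3(BJ)/def2-SVP, 5.2 eV. On the path to the saddle point, partner A has given up 0.13 e of charge at the transition state, and partner B has taken up 0.13 e of charge at the transition state.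

What remains is how far the bonds have come. The saddle point has C3-C5 with a bond order of 0.18 at the transition state and C7-C9 with a bond order of 0.18. Inside the partners, the computed structure has C3-N4 with a bond order of 1.36, N4-C7 with a bond order of 1.37 and C5-C9 with a bond order of 2.59. On average the two forming bonds stand at 18% of their change in bond order. Along the path C7-C9 and C3-C5 change together, and the path has a single stage. The blind forecast that the transition state would be early holds: the saddle point is early.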